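Where along the way from this azide and this alkene to the ring does the barrier stand, and how high is it?

That is a good question, and we can take it slowly. We begin at the reactant end of the path, where each molecule still has the bonds drawn for it. One partner is the azide `Clc1cccc([N:5]=[N+:6]=[N-:4])c1`. Read its three nitrogens as a chain: N5 carries the benzene ring with the chlorine on it, N6 in the middle has the formal positive charge, and N4 at the outer end has the formal negative charge. The other partner is `C[C:1](C=O)=[CH2:3]`. Its double bond joins C3, a methylene end, to C1, and C1 also bears a methyl group and the aldehyde group.

Now take the whole change as drawn: `Clc1cccc([N:5]=[N+:6]=[N-:4])c1.C[C:1](C=O)=[CH2:3]>>C[C@@:1]1(C=O)[N:4]=[N:6][N:5](c2cccc(Cl)c2)[CH2:3]1`. As drawn, from left to right, this step is a 1,3-dipolar cycloaddition of an azide to an alkene.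

Compare the two sides atom by atom. Two bonds form, N5-C3 and N4-C1. Each joins one end of the azide chain to one end of the double bond, so a ring of five atoms closes: N4, N6, N5, C3 and C1. C3-C1 drops to a single bond. N5-N6 drops to a single bond as well. The methyl group and the aldehyde group stay on C1 in the drawing, and the benzene ring stays on N5. C1 ends up with four different neighbours: the methyl group, the aldehyde group, N4 and C3.

Two conventions come in here. Unless the sentence names something else, read every energy as electronic energy at B3LYP-D3(BJ)/def2-SVP in the gas phase and every barrier as measured from the complex of the two partners. Also, by bond order is meant the Wiberg bond order in the IAO basis, by charge the IAO charge.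

With those in hand, where does the transition state lie? 43% of the stretch of the path in which the bonds change lies before the transition state. The path has a single stage.

How high is it? The calculation finds a barrier that comes to 18.1 kcal/mol in electronic energy above the complex of the two partners at B3LYP-D3(BJ)/def2-SVP in the gas phase. Beside that stands a barrier that comes to 22.1 kcal/mol in electronic energy above the complex of the two partners at ωB97M-V/def2-TZVP//B3LYP-D3(BJ)/def2-SVP in the gas phase.

How far have the forming bonds come at the transition state? The two forming bonds have made 34% of their change in bond order at the transition state, on average: by that measure (under 40% early, over 60% late) it is early; where it lies on the way, in per cent of the stretch, is another measure.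

To see the atoms themselves, look at N5 and C3, and at N4 and C1. In the calculation, once 43% of the stretch of the path in which the bonds change lies behind, the electronic energy at B3LYP-D3(BJ)/def2-SVP in the gas phase has come to 18.1 kcal/mol above the complex of the two partners; N5-C3 measures 2.06 Å (bond order 0.38), N4-C1 measures 2.26 Å (0.29).

Keep your eye on those two pairs, N5 with C3 and N4 with C1. Along the computed path, once 74% of that stretch lies behind, the energy has come to 5.4 kcal/mol; N5-C3 measures 1.70 Å (bond order 0.79), N4-C1 measures 1.94 Å (0.64). The path goes on beyond the point at 74% of that stretch: the energy there is still 25.4 kcal/mol above the minimum at the product end of the path. The calculation has a reaction energy of -20.0 kcal/mol in electronic energy between the minima at the two ends of the path at B3LYP-D3(BJ)/def2-SVP in the gas phase.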